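In `O=[C:7]=[CH:4]C(F)(F)F.CC(C)[CH:3]=[O:6]>>CC(C)[C@H:3]1[C@H:4](C(F)(F)F)[C:7](=O)[O:6]1`, C4-C3 forms, C7-O6 forms, C4-C7 drops to a single bond and C3-O6 drops to a single bond. All atoms of both reactants stay in the one product. The step drawn here, read from left to right, is a [2+2] cycloaddition of a ketene with a carbonyl compound to a beta-lactone.

One reactant, `O=[C:7]=[CH:4]C(F)(F)F`, is the ketene. Its central carbon, C7, carries a doubly bonded oxygen on one side and is doubly bonded to C4 on the other. C7 bears no hydrogen. C4 bears one hydrogen and a trifluoromethyl group, and that group therefore stands directly on an atom of the new ring. The other reactant, `CC(C)[CH:3]=[O:6]`, is an aldehyde. Its carbonyl carbon, C3, bears one hydrogen and an isopropyl group, and O6 is the carbonyl oxygen, bonded to C3 alone. The branching carbon of the isopropyl group is the neighbour of C3, and the two methyl groups stand on that carbon.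

In the product, `CC(C)[C@H:3]1[C@H:4](C(F)(F)F)[C:7](=O)[O:6]1`, the atoms C3, C4, C7 and O6 make up a four-membered ring. Each reactant gives two atoms to it: C4 and C7 come from the ketene, C3 and O6 from the aldehyde. Going round the ring, C3 is joined to C4, C4 to C7, C7 to O6 and O6 back to C3. The new C4-C3 bond joins the carbon bearing the trifluoromethyl group to the carbon bearing the isopropyl group. The new C7-O6 bond joins the central carbon of the ketene to the oxygen of the aldehyde. The oxygen that was terminal in the ketene is now the carbonyl oxygen on C7, outside the ring, so C7 is the carbonyl carbon of a cyclic ester and O6 is its ring oxygen. The trifluoromethyl and isopropyl groups stand on neighbouring ring carbons, C4 and C3, and each of these carbons keeps its one hydrogen. Both C3 and C4 are stereocentres in the product as drawn, with their configurations written into the structure, while the reactants as drawn have no stereocentre.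

Counted from the complex of the two partners, the energies are electronic, at B3LYP-D3(BJ)/def2-SVP in the gas phase; how far a bond has come is measured by the share made of its change in Wiberg bond order from end to end of the path. The step has a barrier of 26.3 kcal/mol and a reaction energy of -24.6 kcal/mol. The saddle point in numbers: C4-C3 2.33 Å (bond order 0.30) and C7-O6 1.68 Å (bond order 0.54). At the saddle point the two forming bonds have come 41% of their way on the mean; its class, 342 steps computed alike, has a median of 34%, with eight of ten from 29% to 41%: this step lies at the upper edge of that span, within a point of its end. Halved at the median of their reaction energies, -30.7 kcal/mol, these steps show a median of 32% at the saddle points of the more downhill half and of 36% in the other half: 4 points apart, the more downhill half the less far along, but step by step the tie is weak (a correlation of +0.33 between reaction energy and progress; under +0.50): in this class the two halves do not part clearly; this step is of the less downhill half. Three classes, computed alike and ordered by their median reaction energies, each with that median and, behind it, the median of how far the bonds have come at its saddle points: 273 steps of the kind a 1,3-dipolar cycloaddition of a nitrile imine to an alkene: -56.0 kcal/mol, 23%; this step's own class, 342 steps: -30.7 kcal/mol, 34%; 143 steps of the kind a [2+2] cycloreversion of a beta-lactone to a ketene and a carbonyl compound: +25.4 kcal/mol, 62%. A next step of this step's class has 7 points to allow for around the class's median: eight of ten or more of its steps keep within that.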